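Look at the two molecules as drawn. Here is the methylcarbamoyl member, with its labels: `CNC(=O)[C@H]1C[C@@H:5]2[CH:1]=[CH:7][C@H:9]1[N:6]=[N:2]2`. Here is the cyclopropyl member: `C1CC1[C@@H]1C[C@H:5]2[CH:1]=[CH:7][C@@H:9]1[N:6]=[N:2]2`. What do you see on the reacting atoms? C5 and C9 each hold one end of the N2-N6 bridge, and neither carries the varied group. That group stands on the saturated ring carbon joined to C9, so it sits next to a reacting atom. Everything else in the two molecules is alike.

Now the step itself, drawn for the methylcarbamoyl member: `CNC(=O)[C@H]1C[C@@H:5]2[CH:1]=[CH:7][C@H:9]1[N:6]=[N:2]2>>CNC(=O)[C@H]1C[CH:5]=[CH:1][CH:7]=[CH:9]1.[N:2]#[N:6]`. Two bonds break, C5-N2 and N6-C9. C7-C1 drops to a single bond, while C5-C1 and C9-C7 gain double-bond character. N2-N6 ends as the triple bond of dinitrogen.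

What would you expect from the structures alone? The forecaster reasoned that a group on a saturated neighbour should act only weakly on this step. It expected the cyclopropyl group to be a passive spectator. It pictured the amide hydrogen and the carbonyl of the other group making a weak contact with N6 in the reactant. The forecaster argued that this contact should loosen as N6-C9 stretches. It reasoned that a reactant held in this way would have its barrier raised. It concluded that the cyclopropyl member would have the lower barrier, by a margin it also named.

Now for the energies. The setting, unless another is named: electronic energy, ωB97M-V/def2-TZVP//B3LYP-D3(BJ)/def2-SVP, the gas phase, with a barrier measured from the reactant at its lowest located minimum. The blind forecast that the cyclopropyl member would have the lower barrier holds: the barrier in electronic energy above the reactant at its lowest located minimum at ωB97M-V/def2-TZVP//B3LYP-D3(BJ)/def2-SVP in the gas phase for the cyclopropyl member, 10.3 kcal/mol, is lower than that for the methylcarbamoyl member, 11.4 kcal/mol. On the size of the gap, the blind forecast of 1.5 kcal/mol for the gap by which the cyclopropyl member would lie below the other, both barriers taken in electronic energy above the reactant at its lowest located minimum at ωB97M-V/def2-TZVP//B3LYP-D3(BJ)/def2-SVP in the gas phase, came out 0.4 kcal/mol too large, which counts as a hit. What, then, does swapping the group do to the barrier? The barrier in electronic energy above the reactant at its lowest located minimum at ωB97M-V/def2-TZVP//B3LYP-D3(BJ)/def2-SVP in the gas phase of the methylcarbamoyl member lies 1.1 kcal/mol above that of the cyclopropyl member.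

What do the two transition states look like? Charges are IAO charges and bond orders are Wiberg bond orders in the IAO basis, at B3LYP-D3(BJ)/def2-SVP. The group stands next to C9. The bond to ask about next is N6-C9. How long is it at the saddle point? The optimised structures have N6-C9 measuring 1.85 Å at the transition state of the methylcarbamoyl member and N6-C9 measuring 1.82 Å at the transition state of the cyclopropyl member. And the rest of the reacting core? The two members are about the same in the C5-N2 distance, the charge on C5, the charge on N2 and the charge on C9, all at the transition state. You can also compare N6 directly, with -0.10 e on N6 at the transition state of the methylcarbamoyl member and -0.08 e on N6 at the transition state of the cyclopropyl member.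

How evenly do the two bonds go within each member? N6-C9 at the transition state of the methylcarbamoyl member, 1.85 Å, is longer than C5-N2, 1.81 Å, and N6-C9 and C5-N2 are about equally far along at the transition state of the methylcarbamoyl member. On the other side, C5-N2 at the transition state of the cyclopropyl member, 1.83 Å, and N6-C9, 1.82 Å, are about the same, and C5-N2 and N6-C9 are about equally far along at the transition state of the cyclopropyl member. And where on the path do these saddle points stand? The transition state is early in both members.

Where does the step end, once dinitrogen has left? The reaction energy in electronic energy between the separate, relaxed molecules of the two sides at ωB97M-V/def2-TZVP//B3LYP-D3(BJ)/def2-SVP in the gas phase for the methylcarbamoyl member, -38.7 kcal/mol, is lower than that for the cyclopropyl member, -37.5 kcal/mol. One last pair of barriers remains for you to set beside the earlier one: the barrier in electronic energy above the reactant at its lowest located minimum at B3LYP-D3(BJ)/def2-SVP in the gas phase for the methylcarbamoyl member, 8.0 kcal/mol, is higher than that for the cyclopropyl member, 6.8 kcal/mol.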